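`CC(=O)N[CH:7]=[CH2:3].Fc1c(F)c(F)c([C:4](=[O:5])[O:9][OH:10])c(F)c1F>>CC(=O)N[C@H:7]1[CH2:3][O:10]1.Fc1c(F)c(F)c([C:4]([OH:5])=[O:9])c(F)c1F`

`NC(=O)[CH:7]=[CH2:3].Fc1c(F)c(F)c([C:4](=[O:5])[O:9][OH:10])c(F)c1F>>NC(=O)[C@H:7]1[CH2:3][O:10]1.Fc1c(F)c(F)c([C:4]([OH:5])=[O:9])c(F)c1F`

Read from left to right, both reactions drawn here are of one class: each is an epoxidation of an alkene by a peracid (the Prilezhaev reaction).

One group differs between the two structures, and it stands on C7: the acetamido member has an acetamido group there, the carbamoyl member a carbamoyl group. In the acetamido member the atom bonded to C7 is the amide nitrogen, which carries one hydrogen and an acetyl group. In the carbamoyl member the atom bonded to C7 is the carbonyl carbon of a primary amide. C7 is one of the two alkene carbons and gains a bond in the reaction, so the changed group sits directly on a reacting atom. The other alkene carbon, C3, is a methylene end in both members. The oxidant is also the same in both: a perbenzoic acid with five fluorines on its ring. Its peracid chain runs C4, O9, O10, H10, and O5 is the carbonyl oxygen on C4. The outer oxygen O10 passes to the alkene: C3-O10 and C7-O10 form, and O10-O9 breaks. The hydrogen H10 passes across to the carbonyl oxygen: O10-H10 breaks and H10-O5 forms. C3-C7 drops to a single bond, C4-O5 drops to a single bond, and O9-C4 rises to a double bond. C3, C7 and O10 close a three-membered ring, an epoxide that keeps the changed group on C7. The second product in both members is pentafluorobenzoic acid, with O9 as its carbonyl oxygen and the former H10 on O5.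

Both levels are asked on one set of geometries, optimised at B3LYP-D3(BJ)/def2-SVP; gaps of 1.0 kcal/mol or less are left uncalled; for either member a barrier is the height above the separated molecules; the numbers compared are electronic energies in the gas phase.

The barriers at M06-2X/def2-TZVP are 21.4 kcal/mol for the acetamido member and 27.1 kcal/mol for the carbamoyl member; the gap is 5.7 kcal/mol, and the lower barrier is the acetamido member's.

The acetamido member's barrier stands at 18.0 kcal/mol and the carbamoyl member's at 23.0 kcal/mol at ωB97M-V/def2-TZVP: the two lie 5.0 kcal/mol apart, and the acetamido member has the lower barrier.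

From M06-2X/def2-TZVP to ωB97M-V/def2-TZVP the acetamido member's barrier moves by -3.4 kcal/mol and the carbamoyl member's by -4.1 kcal/mol; the gap, the carbamoyl member's barrier less the acetamido member's, goes from +5.7 kcal/mol to +5.0 kcal/mol: a move of 0.7 kcal/mol.

Across 570 counted pairs of 412 reactions in this class, a barrier's move has a median size of 4.1 kcal/mol, a gap's move one of 0.2 kcal/mol, and eight of ten gaps move by no more than 0.5 kcal/mol; counted over the 443 pairs whose gap is called at M06-2X/def2-TZVP: the same order at ωB97M-V/def2-TZVP in 422, the other order in none, too close to call in 21; this pair is among those counted.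

Should a further pair of this class come up, carry the gap over from M06-2X/def2-TZVP to ωB97M-V/def2-TZVP unchanged and allow 0.5 kcal/mol, which covers eight cases of ten; the barriers themselves move at least twice as far: 4.1 kcal/mol in the median against 0.2 kcal/mol; these numbers are on the change of level alone, not on how true either level is.

Worked on this pair: a move of 0.7 kcal/mol, beyond the 0.5 kcal/mol that eight of ten keep; the pair's order holds: the acetamido member has the lower barrier at M06-2X/def2-TZVP and at ωB97M-V/def2-TZVP.

How often such an estimate holds was counted on some computed cases of the class; for further cases it may hold less often.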